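`C[Si](C)(C)C[N+:8]([CH-:9][C:6](C)=[CH2:4])=[CH2:1]>>C[Si](C)(C)C[N:8]1[CH:9]=[C:6](C)[CH2:4][CH2:1]1`

`COc1ccc([N+:8]([CH-:9][C:6](C)=[CH2:4])=[CH2:1])cc1>>COc1ccc([N:8]2[CH:9]=[C:6](C)[CH2:4][CH2:1]2)cc1`

The two reactions drawn here belong to one class: read from left to right, each is a 1,5-electrocyclisation of a C-vinyl azomethine ylide.

The single change between the two structures is the group on N8: the (trimethylsilyl)methyl member carries a (trimethylsilyl)methyl group there, and the 4-methoxyphenyl member carries a 4-methoxyphenyl group. The rest of the two drawings is identical. Each starting molecule is an open chain running C1, N8, C9, C6, C4, with a formal plus charge on N8 and a formal minus charge on C9. C1 is a methylene end, double-bonded to N8. C9 bears one hydrogen and links N8 to C6. C6 bears a methyl group and is double-bonded to C4, the second methylene end. In both reactions one new bond forms, C1-C4, and it joins the two ends of the chain. N8-C1 drops to a single bond, C6-C4 drops to a single bond, and C9-C6 rises to a double bond. The changed group is attached directly to N8, which stands in the reacting chain next to C1, one end of the new bond. N8 keeps its bonds to C1 and C9. Each product is a neutral five-membered ring containing one nitrogen, with its charges gone. The methyl group stays on C6 in both products.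

Which barrier is the lower is said only for gaps over 1.0 kcal/mol; each structure is the one optimised in the gas phase, and the solvent model is laid on it by a single point; the two barriers have one kind of zero: the reactant at its lowest located minimum; every barrier below is an electronic energy at B3LYP-D3(BJ)/def2-SVP.

In the gas phase one finds a barrier of 11.1 kcal/mol for the (trimethylsilyl)methyl member and of 8.4 kcal/mol for the 4-methoxyphenyl member: the 4-methoxyphenyl member has the lower one, by 2.7 kcal/mol.

The (trimethylsilyl)methyl member comes to a barrier of 11.7 kcal/mol in a conductor-like polarizable continuum model of acetonitrile, the 4-methoxyphenyl member to one of 8.5 kcal/mol; the 4-methoxyphenyl member's is the lower by 3.2 kcal/mol.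

Between the gas phase and the conductor-like model of acetonitrile the two barriers move by +0.6 kcal/mol (the (trimethylsilyl)methyl member) and +0.1 kcal/mol (the 4-methoxyphenyl member); the gap, the 4-methoxyphenyl member's barrier less the (trimethylsilyl)methyl member's, goes from -2.7 kcal/mol to -3.2 kcal/mol: a move of 0.5 kcal/mol.

With 123 pairs of 79 reactions of this class counted, barriers move by 0.3 kcal/mol in the median, gaps by 0.2 kcal/mol, each taken without its sign; in eight of ten pairs the gap moves by 1.0 kcal/mol at most; the order that is called in the gas phase, in 61 pairs, stands in the conductor-like model of acetonitrile in 44, is turned round in none and is too close to call in 17; the count holds this pair too.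

With a further pair of the class in view, what the gap is in the gas phase serves as the estimate in the conductor-like model of acetonitrile, and 1.0 kcal/mol is what eight of ten keep within; a single barrier moves further, though by less than twice as much: 0.3 kcal/mol in the median against 0.2 kcal/mol; the 1.0 kcal/mol comes from the spread of the gaps' moves and holds nothing of the error of the continuum model.

Worked on this pair: a move of 0.5 kcal/mol, within the 1.0 kcal/mol that eight of ten keep; the 4-methoxyphenyl member has the lower barrier in the gas phase and in the conductor-like model of acetonitrile alike: the order holds.

How often such an estimate holds was counted on some computed cases of the class; for further cases it may hold less often.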